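`FC(F)(F)c1cccc([C:8]([CH2:7][O:5][CH:4]=[CH2:6])=[CH2:9])c1`

One bond has to be made, C6-C9, and one has to be broken, O5-C7, in the step drawn as `FC(F)(F)c1cccc([C:8]([CH2:7][O:5][CH:4]=[CH2:6])=[CH2:9])c1>>FC(F)(F)c1cccc([C:8](=[CH2:7])[CH2:9][CH2:6][CH:4]=[O:5])c1`. As drawn, from left to right, this step is a Claisen-type [3,3]-sigmatropic rearrangement of an allyl vinyl or allyl aryl ether, sulfide or amine.

The reactant is `[CH2:6]=[CH:4][O:5][CH2:7][C:8](=[CH2:9])c1cccc(C(F)(F)F)c1`, and it is best read along its chain of labelled atoms. C6 is a terminal methylene carbon doubly bonded to C4; C4 is bonded to O5, O5 to C7 and C7 to C8; and C8 is doubly bonded to the terminal methylene carbon C9. C8 also carries the benzene ring, on which the trifluoromethyl group stands meta to it. The two ends of that chain, C6 and C9, are the atoms of the new bond, and the bond that is lost, O5-C7, lies at the centre of the chain.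

The product is `[CH2:7]=[C:8]([CH2:9][CH2:6][CH:4]=[O:5])c1cccc(C(F)(F)F)c1`. In it, C4-O5 rises to a double bond, giving an aldehyde, and C6-C4 drops to a single bond. C7-C8 rises to a double bond and C8-C9 drops to a single bond, with C7 now the terminal methylene carbon.

The drawings fix which bonds change; the energy profile is for the calculation to supply. Throughout, unless something else is named, an energy here is an electronic energy at B3LYP-D3(BJ)/def2-SVP in the gas phase, and a barrier is counted from the minimum at the reactant end of the path, and by bond order is meant the Wiberg bond order in the IAO basis.

The atoms to read along the path are the pair C6 and C9 and the pair O5 and C7. At 4% of the stretch of the path in which the bonds change the electronic energy at B3LYP-D3(BJ)/def2-SVP in the gas phase is 15.0 kcal/mol above the minimum at the reactant end of the path, with C6-C9 at 2.69 Å (bond order 0.04), O5-C7 at 1.49 Å (0.87).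

Where does the transition state lie? The transition state lies at 42% of the stretch of the path in which the bonds change.

How high does it stand? The calculation arrives at a barrier of 29.4 kcal/mol in electronic energy above the minimum at the reactant end of the path at B3LYP-D3(BJ)/def2-SVP in the gas phase. Beside it stands a barrier of 34.8 kcal/mol in electronic energy above the minimum at the reactant end of the path at ωB97M-V/def2-TZVP//B3LYP-D3(BJ)/def2-SVP in the gas phase. At that saddle point the reacting atoms form a ring of six atoms, and its shape is a boat.

How far have the bond changes come there? Judged by how far the bond changes have come at the transition state, 44% on average (under 40% early, over 60% late), the transition state is central; the per cent of the stretch says where it lies on the way, which is another measure. Along the path the bonds change in one stage.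

C6-C9 and O5-C7 are again the bonds to read, now beyond the saddle point. At 76% of the stretch of the path in which the bonds change the electronic energy at B3LYP-D3(BJ)/def2-SVP in the gas phase is 16.4 kcal/mol above the minimum at the reactant end of the path, with C6-C9 at 1.97 Å (bond order 0.75), O5-C7 at 2.25 Å (0.10). At 76% of that stretch the path is not yet at its end: the energy there lies 32.6 kcal/mol above the minimum at the product end of the path. The step as a whole has a -16.2 kcal/mol reaction energy in electronic energy between the minima at the two ends of the path at B3LYP-D3(BJ)/def2-SVP in the gas phase.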